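How high is the barrier for this exchange of a hydrogen and a carbon group between two imines, and how close did a forecast from the structures alone come?

Let us begin with what the forecaster could see: the structures, the bonds that change, the level and the medium. It could see no number of the calculation, neither an energy nor a length.

Here is the reaction as drawn: `[NH:2]=[CH2:9].[H]/N=[CH:4]/[CH:3](C=C)[NH2:8]>>[H]/[N:8]=[CH:3]/C=C.[H]/N=[CH:4]/[CH2:9][NH2:2]`. Partner A is `[H]/N=[CH:4]/[CH:3]([NH2:8])C=C`, which bears C3, C4, H8 and N8, and partner B is `[CH2:9]=[NH:2]`, which bears N2 and C9.

Read the labels with care. In partner A, C3 carries a vinyl group, the amine nitrogen N8 with its hydrogen H8, and C4, the carbon of an imine. In partner B, C9 and N2 are joined by a double bond. Two bonds form, C9-C4 and N2-H8, and two break, C4-C3 and H8-N8. C3-N8 rises to a double bond, and C9-N2 drops to a single bond. The reacting atoms C9, N2, H8, N8, C3 and C4 make a ring of six atoms at the transition state.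

The forecaster reasoned that breaking a carbon-carbon sigma bond in concert with a proton shift should be costly. It expected the strict alignment of the six atoms to add to that cost. The forecaster thought that the vinyl group on C3 would help, since the new double bond at C3 would be conjugated with it. It reasoned that C4 could bond partly to C3 and C9 at once, and that this would soften the barrier. The forecaster concluded that the cost should still outweigh these helps. The forecaster assumed that bond making and bond breaking would balance, so the transition state should be central. It expected C4-C3 to be stretched at that point. It expected H8 to have moved appreciably toward N2 as well.

Now to the calculation. Energies are given in electronic energy at B3LYP-D3(BJ)/def2-SVP in the gas phase, unless something else is named, and a barrier is counted from the complex of the two partners.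

For this step the calculation gives a barrier of 53.5 kcal/mol in electronic energy above the complex of the two partners at B3LYP-D3(BJ)/def2-SVP in the gas phase. The blind forecast of 38.0 kcal/mol for the barrier in electronic energy above the complex of the two partners at B3LYP-D3(BJ)/def2-SVP in the gas phase was 15.5 kcal/mol too low.

The path runs in one stage, and its transition state carries a single imaginary frequency of 702i cm-1. Over the whole step there is a -9.3 kcal/mol reaction energy in electronic energy between the minima at the two ends of the path at B3LYP-D3(BJ)/def2-SVP in the gas phase.

What does each partner pay to reach that geometry? The electronic distortion energy of partner A at B3LYP-D3(BJ)/def2-SVP in the gas phase, 54.6 kcal/mol, is larger than that of partner B, 12.4 kcal/mol. Against those costs stands an electronic interaction energy of -21.9 kcal/mol between the two distorted partners at the transition state at B3LYP-D3(BJ)/def2-SVP in the gas phase. On the frontier orbitals, the gap from the HOMO of partner A to the LUMO of partner B, 6.1 eV, is smaller than the gap from the HOMO of partner B to the LUMO of partner A, 6.7 eV.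

Now the geometry. The carbon-carbon bond of partner A goes from C4-C3 measuring 1.53 Å at the reactant end of the path to C4-C3 measuring 2.08 Å at the transition state. The forecast of 2.12 Å for C4-C3 was 0.04 Å too long, which counts as a hit.

The hydrogen on N8 starts with H8-N8 measuring 1.02 Å at the reactant end of the path and stands at H8-N8 measuring 1.10 Å at the transition state. The forecast of 1.25 Å for H8-N8 was 0.15 Å too long.

On the forming side the structure has C9-C4 measuring 1.89 Å and N2-H8 measuring 1.55 Å. Those bonds end as C9-C4 measuring 1.51 Å at the product end of the path and N2-H8 measuring 1.02 Å. In the hydrogen transfer, along the path H8-N8 and N2-H8 change together.

How far has each bond come? A definition is needed here: by bond order is meant the Wiberg bond order in the IAO basis, by charge the IAO charge. The bond order of N2-H8 at the transition state, 0.23, is smaller than that of C9-C4, 0.54, and the bond order of C4-C3 at the transition state, 0.40, is smaller than that of H8-N8, 0.67. The two carbon-nitrogen bonds of the ring show C3-N8 with a bond order of 1.35 at the transition state and C9-N2 with a bond order of 1.46.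

The nitrogen of partner A goes from a charge of -0.55 e on N8 at the reactant end of the path to a charge of -0.43 e on N8 at the transition state. The nitrogen of partner B goes from a charge of -0.41 e on N2 at the reactant end of the path to a charge of -0.49 e on N2 at the transition state.

Measured against the whole change, C9-C4 stands at 54% of its change in bond order, and N2-H8 stands at 23% of its change in bond order. For the breaking bonds, C4-C3 stands at 59% of its change in bond order, and H8-N8 stands at 25% of its change in bond order. The four forming and breaking bonds have made 40% of their change in bond order on average, with a synchronicity of 0.73 at the transition state. The blind forecast that the transition state would be central holds: the saddle point is central. On the same geometries the more reliable ωB97M-V/def2-TZVP gives this step a barrier of 63.0 kcal/mol.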